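Exam question: how high is the barrier of the step `C/[N+:9]([O-:5])=[CH:1]/C#N.C[C:7](C1CC1)=[S:2]>>C[N:9]1[O:5][C@:7](C)(C2CC2)[S:2][C@H:1]1C#N`, and what does "the barrier" mean for it?

C1-S2 and O5-C7 have to form, C1-N9 drops to a single bond, and S2-C7 drops to a single bond. C1 carries the cyano group, C7 carries a methyl group and a cyclopropyl ring, and N9 carries a methyl group. In the product, C1, S2, C7, O5 and N9 are joined in a ring of five atoms. As drawn, from left to right, this step is a 1,3-dipolar cycloaddition of a nitrone to a thiocarbonyl group. At the saddle point the reacting atoms form a ring of five atoms, and the arrangement is exo.

Three questions are open. How high does the saddle point lie? What happens to that number from one kind of energy to the next? From which starting point is it counted?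

For the answer, energies are given in electronic energy at ωB97M-V/def2-TZVP//B3LYP-D3(BJ)/def2-SVP in the gas phase and a barrier is counted from the separated molecules, unless something else is named. On this footing the step has a barrier of 2.2 kcal/mol in electronic energy above the separated molecules at ωB97M-V/def2-TZVP//B3LYP-D3(BJ)/def2-SVP in the gas phase.

The kinds of energy come next, one at a time. With the zero-point term, the calculation places the saddle point at a barrier of 3.5 kcal/mol in electronic energy with zero-point energy above the separated molecules at ωB97M-V/def2-TZVP//B3LYP-D3(BJ)/def2-SVP in the gas phase. The enthalpy entry is a barrier of 2.9 kcal/mol in enthalpy above the separated molecules at ωB97M-V/def2-TZVP//B3LYP-D3(BJ)/def2-SVP in the gas phase. Free energy with every vibration treated as harmonic gives a barrier of 17.4 kcal/mol in free energy (harmonic, 1 atm) above the separated molecules at ωB97M-V/def2-TZVP//B3LYP-D3(BJ)/def2-SVP in the gas phase.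

The treatment of low modes after Grimme gives each vibration an entropy between that of a harmonic oscillator and that of a free rotor, nearer the rotor the softer the vibration, while zero-point energy and enthalpy stay harmonic. That treatment yields a barrier of 17.5 kcal/mol in free energy (low modes after Grimme, 1 atm) above the separated molecules at ωB97M-V/def2-TZVP//B3LYP-D3(BJ)/def2-SVP in the gas phase.

The standard state is the remaining setting. With the harmonic treatment the entry becomes a barrier of 15.5 kcal/mol in free energy (harmonic, 1 M) above the separated molecules at ωB97M-V/def2-TZVP//B3LYP-D3(BJ)/def2-SVP in the gas phase. With the low-mode treatment it becomes a barrier of 15.7 kcal/mol in free energy (low modes after Grimme, 1 M) above the separated molecules at ωB97M-V/def2-TZVP//B3LYP-D3(BJ)/def2-SVP in the gas phase.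

Every barrier so far starts from the separated molecules. The two partners also form a complex, and this minimum is a second starting point. From it, the step has a barrier of 10.0 kcal/mol in electronic energy above the complex of the two partners at ωB97M-V/def2-TZVP//B3LYP-D3(BJ)/def2-SVP in the gas phase. The low-mode free energy from that complex is a barrier of 12.3 kcal/mol in free energy (low modes after Grimme, 1 M) above the complex of the two partners at ωB97M-V/def2-TZVP//B3LYP-D3(BJ)/def2-SVP in the gas phase.

How far apart do the two starting points lie? Counted from the complex of the two partners the barrier in electronic energy at B3LYP-D3(BJ)/def2-SVP in the gas phase is 10.2 kcal/mol higher than counted from the separated molecules. One caution: in a basis of this size each partner borrows the other's basis functions once the two are close, which lowers the complex and the transition state by a few kcal/mol against the separated molecules (basis-set superposition).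

Where does the step lead? The step shows a reaction energy of -8.4 kcal/mol in electronic energy between the minima at the two ends of the path at B3LYP-D3(BJ)/def2-SVP in the gas phase. The step has a reaction energy of -16.9 kcal/mol in electronic energy between the minima at the two ends of the path at ωB97M-V/def2-TZVP//B3LYP-D3(BJ)/def2-SVP in the gas phase.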